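Reading the drawing from the left, `CC(=O)[C:5]1=[C:1](C)[CH2:4][S:8](=O)(=O)[CH2:3]1>>CC(=O)[C:5]([C:1](C)=[CH2:4])=[CH2:3].O=[S:8]=O`, I see an acetyl group on C5 and a methyl group on C1, the two carbons that share the double bond of the ring. As drawn, from left to right, this step is a cheletropic loss of sulfur dioxide from a 3-sulfolene to a diene. The left side is one molecule, a five-membered ring made up of C5, C1, C4, S8 and C3. S8 is a sulfone sulfur: it carries two oxygens, and it is bonded to the two ring methylene carbons, C3 and C4. The right side holds two molecules. One is an open-chain ketone, the diene, with two carbon-carbon double bonds and no sulfur. C3 and C4 are its two methylene ends, and the carbons bearing the acetyl and methyl groups stand side by side between them. The other molecule is sulfur dioxide, in which S8 is bonded to its two oxygens alone. Two bonds break: C4-S8 and C3-S8. Both are gone on the right, and the ring is open. The carbon chain is drawn differently as well. C4-C1 rises to a double bond. C5-C3 rises to a double bond. C1-C5 drops to a single bond.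

The class is one in which one molecule becomes two; energies, geometries and harmonic frequencies alike come from B3LYP-D3(BJ)/def2-SVP, gas phase; both reaction energies are differences between the separate, relaxed molecules of the two sides, product side less reactant side. The correction of this step is -3.5 kcal/mol: its reaction energy is 11.9 kcal/mol in electronic energy and 8.4 kcal/mol with zero-point energy. Every vibration keeps some energy even at absolute zero, its zero-point energy; where one molecule splits, some of its vibrations turn into translation and rotation of the two parts, which takes from the product side's zero-point energy. Over all 8,144 computed steps in which one molecule becomes two, whatever their class, none larger than 24 non-hydrogen atoms, the corrections centre on a median of -3.8 kcal/mol, with four in five between -5.0 kcal/mol and -2.4 kcal/mol; where no class is known, take 3.8 kcal/mol off the electronic reaction energy and keep a margin of 1.4 kcal/mol. In this class by itself 493 steps are counted: a median correction of -3.5 kcal/mol, with four in five from -3.8 kcal/mol to -3.2 kcal/mol; this step lies inside that range. The class's rule gives a further step's reaction energy with zero-point energy as its electronic reaction energy less 3.5 kcal/mol, give or take 0.3 kcal/mol, as far as that range reaches from the median; neither margin says how accurate a reaction energy is at this level: each measures the spread of the correction. On this step the coarser rule gives 8.1 kcal/mol against 8.4 kcal/mol computed: 0.3 kcal/mol apart, inside the coarser rule's margin of 1.4 kcal/mol. The class's rule on this step: 11.9 kcal/mol less 3.5 kcal/mol gives 8.4 kcal/mol, which is the computed value to the tenth; the nearer estimate is the class's. B3LYP-D3(BJ)/def2-SVP puts this step's electronic reaction energy too low: on the same geometries ωB97M-V/def2-TZVP gives +19.7 kcal/mol.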